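`CC[N+:9](=[CH2:6])[C-:2](C#N)[C:4](C(F)(F)F)=[O:7]`

Student: If the trifluoromethyl group on this ring closure is swapped for an ethyl group, what happens to the step?

Tutor: How much does a group on C4 matter to a new bond that forms at O7, one atom away? Let us take it slowly, and begin with the drawn reaction, `CC[N+:9](=[CH2:6])[C-:2](C#N)[C:4](C(F)(F)F)=[O:7]>>CC[N:9]1[CH2:6][O:7][C:4](C(F)(F)F)=[C:2]1C#N`. C6 is the methylene end on N9, and O7 is the carbonyl oxygen on C4. C6-O7 forms, so a ring closes through N9, C6, O7, C4 and C2. In the same step, N9-C6 drops to a single bond, C4-O7 drops to a single bond and C2-C4 rises to a double bond.

Now the second member, `CC[N+:9](=[CH2:6])[C-:2](C#N)[C:4](CC)=[O:7]>>CC[N:9]1[CH2:6][O:7][C:4](CC)=[C:2]1C#N`. The ethyl group stands on C4 in place of the trifluoromethyl group, and nothing else is changed. C4 gains no new partner, but it sits directly next to O7, the atom that takes the new bond, and it belongs to both C2-C4 and C4-O7.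

That leaves three open questions. What does the swap do to the barrier? What does it do to the transition state? Where does each step end?

A word on the energies: unless something else is named, an energy here is an electronic energy at ωB97M-V/def2-TZVP on geometries from B3LYP-D3(BJ)/def2-SVP in the gas phase and a barrier is counted from the reactant at its lowest located minimum. Now the barrier: going from the trifluoromethyl member to the ethyl member lowers the barrier in electronic energy above the reactant at its lowest located minimum at ωB97M-V/def2-TZVP//B3LYP-D3(BJ)/def2-SVP in the gas phase by 1.1 kcal/mol, from 8.6 kcal/mol to 7.5 kcal/mol.

Next, look at each transition state, starting with C6-O7, the one bond drawn as new. How long is it in each member? Set side by side, C6-O7 at the transition state of the ethyl member, 2.02 Å, is longer than that bond at the transition state of the trifluoromethyl member, 1.97 Å.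

How far along the path do the two members stand? For any talk of bonds changing, the bond orders are of Wiberg's kind, in the IAO basis, at B3LYP-D3(BJ)/def2-SVP. On position along the path, the transition state is early in both members.

Then the end of the step. The trifluoromethyl product is `CCN1COC(C(F)(F)F)=C1C#N`, and the ethyl product is `CCC1=C(C#N)N(CC)CO1`. Comparing the two, the reaction energy in electronic energy between the reactant and the product, each at its lowest located minimum at ωB97M-V/def2-TZVP//B3LYP-D3(BJ)/def2-SVP in the gas phase for the trifluoromethyl member, -6.3 kcal/mol, is higher than that for the ethyl member, -8.7 kcal/mol.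

For a second look at the two barriers, the barrier in electronic energy above the reactant at its lowest located minimum at B3LYP-D3(BJ)/def2-SVP in the gas phase for the trifluoromethyl member, 10.2 kcal/mol, and that for the ethyl member, 9.4 kcal/mol, are about the same.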